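The frontier orbitals open the question of which molecule gives electrons to which, and partner A is `[CH2:1]=[N+:8]([O-:7])CC`, which bears C1, O7 and N8, and partner B is `CC[N:2]=[C:6]=[S:5]`, which bears N2, S5 and C6. The calculation places the HOMO of partner A at -6.1 eV at B3LYP-D3(BJ)/def2-SVP and the LUMO of partner A at -0.7 eV at B3LYP-D3(BJ)/def2-SVP. Next to these stand the HOMO of partner B at -6.5 eV at B3LYP-D3(BJ)/def2-SVP and the LUMO of partner B at -0.1 eV at B3LYP-D3(BJ)/def2-SVP.

Which pairing of a filled and an empty orbital lies closer? The gap from the HOMO of partner A to the LUMO of partner B at B3LYP-D3(BJ)/def2-SVP, 6.1 eV, is larger than the gap from the HOMO of partner B to the LUMO of partner A at B3LYP-D3(BJ)/def2-SVP, 5.8 eV.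

What do these two molecules make? The step as drawn is `CC[N+:8](=[CH2:1])[O-:7].CC[N:2]=[C:6]=[S:5]>>CC[N:8]1[CH2:1][S:5]/[C:6](=[N:2]\CC)[O:7]1`. As drawn, from left to right, this step is a 1,3-dipolar cycloaddition of a nitrone to an isothiocyanate. This way round at the carbon-sulfur double bond is one of several ways in which these two partners could add: at either double bond of the isothiocyanate group, and either way round at each; calculation alone does not settle which way such partners take in an experiment.

Which bonds have to change? Two bonds have to form: C1-S5, from the methylene carbon of partner A to the sulfur of partner B, and O7-C6, from the oxygen of partner A to the central carbon of partner B. C1-N8 drops to a single bond, and S5-C6 drops to a single bond. The product carries a five-membered ring. An ethyl group sits on N8 and another on N2, and N2 stays outside the ring.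

Does the path pause anywhere on the way to that ring? The path has a single stage.

How far apart are the atoms of the new bonds at the saddle point? The optimised structure has a single imaginary frequency of 320i cm-1 and lengths of 2.62 Å for C1-S5 and 1.82 Å for O7-C6 at the transition state. Where the path ends, the structure has a C1-S5 distance of 1.86 Å at the product end of the path and an O7-C6 distance of 1.38 Å.

How much of each bond is there at the saddle point? By bond order is meant the Wiberg bond order in the IAO basis, by charge the IAO charge, at B3LYP-D3(BJ)/def2-SVP. The bond order of C1-S5 at the transition state, 0.27, is smaller than that of O7-C6, 0.47. C1-S5 has covered 29% of the way to its product bond order at the transition state, and O7-C6 has covered 47% of the way to its product bond order. The drawn double bonds C1-N8 and S5-C6 show a bond order of 1.53 for C1-N8 and a bond order of 1.41 for S5-C6.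

Where between the two ends of the path does this structure lie? On average the two forming bonds stand at 38% of their change in bond order. The saddle point is early.

Which partner gives electrons on the way there? Partner A has given up 0.21 e of charge at the transition state, and partner B has taken up 0.21 e of charge at the transition state.

How high is the pass? What follows is electronic energy at ωB97X-D/def2-TZVP on geometries from B3LYP-D3(BJ)/def2-SVP in the gas phase, with each barrier counted from the complex of the two partners, wherever nothing else is named. The climb comes out as a barrier of 24.3 kcal/mol in electronic energy above the complex of the two partners at ωB97X-D/def2-TZVP//B3LYP-D3(BJ)/def2-SVP in the gas phase.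

And where does the step end? The two minima are separated by a reaction energy of -6.2 kcal/mol in electronic energy between the minima at the two ends of the path at ωB97X-D/def2-TZVP//B3LYP-D3(BJ)/def2-SVP in the gas phase.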